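`[N-:4]=[N+:7]=[O:1].CC(=O)N(C)C[C:3]#[CH:8]`

Bonds to make: O1-C8 and N4-C3, both new, in `[N-:4]=[N+:7]=[O:1].CC(=O)N(C)C[C:3]#[CH:8]>>CC(=O)N(C)C[c:3]1[n:4][n:7][o:1][cH:8]1`. As drawn, from left to right, this step is a 1,3-dipolar cycloaddition of nitrous oxide to an alkyne. Nothing is drawn as breaking outright; the changes elsewhere are changes of bond type within the same atom pairs. The dipole is nitrous oxide, a linear chain of three atoms, drawn with double bonds N4-N7 and N7-O1. The formal minus charge is on terminal N4, the formal plus charge is on N7, and O1 is neutral at the other terminus. Note to self on the partner: it is a terminal alkyne with the triple bond C8-C3. C8 is the end carbon and carries the hydrogen. C3 carries a methylene group, which is joined to an amide nitrogen bearing one methyl group and one acetyl group. New in the product is an uncharged five-membered ring, closed by O1-C8 and N4-C3: C8 now bears O1 and its hydrogen, and C3 bears N4 and the methylene side chain. On geometries from B3LYP-D3(BJ)/def2-SVP throughout: electronic energies in the gas phase, with barriers from the separated molecules. The barrier of this step: 26.4 kcal/mol at B3LYP/def2-SVP; 22.2 kcal/mol at B3LYP-D3(BJ)/def2-SVP; the move, -4.2 kcal/mol. The median move among 119 steps of its class computed alike is -4.4 kcal/mol; eight of ten of those steps lie between -5.2 kcal/mol and -3.9 kcal/mol: this step lies inside that span. Take the barrier at B3LYP/def2-SVP of a next step computed alike and add the median of its class; the barrier at B3LYP-D3(BJ)/def2-SVP should lie within 0.8 kcal/mol of that: in the class itself that held for eight of ten or more of the steps. This step itself: 26.4 kcal/mol at B3LYP/def2-SVP against 22.2 kcal/mol at B3LYP-D3(BJ)/def2-SVP, 4.2 kcal/mol apart; with the median added 22.0 kcal/mol, 0.2 kcal/mol apart: within the allowance. This step is itself among the 119 steps counted.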